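An oxime hydrogen hopping to the neighbouring nitrogen: that was what the forecaster thought on seeing `ON=C1CNC1` beside `[O-]N[C+]1CNC1`. I write the step out with its labels, `C1NC[C:3]1=[N:7][OH:8]>>C1NC[C+:3]1[NH:7][O-:8]`. I read the drawings myself. H8 sits on O8 in the reactant. The former H8 sits on N7 in the product. O8 and N7 are bonded to each other on both sides. So N7-H8 forms and O8-H8 breaks. The reacting atoms make a ring of three atoms. I commit to that and go to the reasoning.

The forecaster reasoned that a hydrogen shifting between two directly bonded atoms would need a tight three-centred arrangement. It reasoned that the angle at the hydrogen would be forced to be very acute. The forecaster argued that such a shift should cost much more than an ordinary proton transfer. That was its ground for the expected barrier.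

Next, the energy balance. The forecaster judged that the charge-separated product should lie above the neutral oxime, since no solvent would be there to steady the charges. From an uphill step the forecaster inferred that the transition state would be late. It pictured the new bond to nitrogen as already fairly short, and it expected the bond to oxygen to be stretched beyond its normal length and to be the longer of the two.

Now the calculation.

The saddle point and the energies at B97-D3/def2-mSVP are those of the data set of Grambow, Pattanaik and Green: electronic energies in the gas phase, each side as the set optimised it. The set checked that the motion of the imaginary mode fits the bonds that change and reports no path followed down from the saddle point. Bond orders (Wiberg, IAO basis) and IAO charges are ours, at B3LYP-D3(BJ)/def2-SVP on the set's geometries, as is any energy named at that level.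

I look at geometry before energy. The calculation gives an O8-H8 distance of 0.98 Å in the reactant. For the other side it gives an N7-H8 distance of 1.04 Å in the product. Those are my two reference lengths. The saddle point shows lengths of 1.13 Å for N7-H8 and 1.31 Å for O8-H8 at the transition state. Bond orders come next: the calculation gives an N7-H8 bond order of 0.55 and an O8-H8 bond order of 0.27. On the shares: the two forming and breaking bonds have made 70% of their change in bond order on average. The bond from N7 to the ring carbon is worth a look, and the calculation gives an N7-C3 bond order of 1.71.

Charges, briefly. The calculation puts O8 with a charge of -0.42 e in the reactant. Beside it stands O8 with a charge of -0.54 e at the transition state.

Now the energies. The calculation gives a 53.6 kcal/mol barrier above the reactant. It gives a reaction energy of 8.4 kcal/mol. For the way back it gives a reverse barrier of 45.1 kcal/mol above the product.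

I go item by item. On the forming bond: the blind forecast of 1.22 Å for N7-H8 at the transition state came out 0.09 Å too long, which counts as a hit. On the breaking bond: the forecast of 1.30 Å for O8-H8 came out 0.01 Å too short, which counts as a hit. On the position of the saddle point: the blind forecast that the transition state would be late holds: the transition state is late. On the height: the blind forecast of 56.0 kcal/mol for the barrier came out 2.4 kcal/mol too high.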